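On seeing `C=C(O)/[CH:1]=[CH:5]/[C:7]([NH2:8])=[O:3]` drawn beside `C=C(O)[CH:1]([NH2:8])[CH:5]=[C:7]=[O:3]`, the forecaster thought of a shift of the amino group across a frame of three carbon atoms. The drawn structures say what must happen. In the reactant N8 is bonded to the carbonyl carbon C7, which carries O3 and is joined to C5. C5 is joined by a double bond to C1, and C1 bears the enol group. In the product N8 sits on C1. The new bond N8-C1 forms and the old bond C7-N8 breaks. The labelled reaction is `C=C(O)/[CH:1]=[CH:5]/[C:7](=[O:3])[NH2:8]>>C=C(O)[CH:1]([CH:5]=[C:7]=[O:3])[NH2:8]`. The reacting atoms N8, C7, C5 and C1 make up a ring of four atoms at the transition state.

The forecaster reasoned that the nitrogen would have to bridge both ends of the carbon frame within that tight ring. It reasoned that the migrating group would give up bonding to both ends at once, so that the shift should demand a great deal of energy. The forecaster argued further that the amide would be stabilised by donation from the nitrogen lone pair into the carbonyl group, and that this stabilisation would be destroyed on the way to the ketene. To the forecaster the enol group on the attacked carbon could offer only slight help. A very costly climb was therefore expected. The forecaster judged the step to be strongly uphill, and it inferred that the transition state should look like the product. The breaking bond was expected to be stretched well beyond its amide length. The forming bond was expected to be fairly short already, though somewhat longer than the breaking one.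

The geometry comes before the energy. For the new bond the optimised saddle point shows an N8-C1 distance of 1.92 Å at the transition state, to be set beside an N8-C1 distance of 1.47 Å at the product end of the path. On this contact, the blind forecast of 1.98 Å for N8-C1 at the transition state was 0.06 Å too long, which counts as a hit. The old bond starts from a C7-N8 distance of 1.37 Å at the reactant end of the path, and the calculation then finds a C7-N8 distance of 1.55 Å at the transition state. The forecast of 1.88 Å for C7-N8 was 0.33 Å too long.

How far has each of the two bonds come in electronic terms? A convention is needed here: bond orders are Wiberg bond orders in the IAO basis and charges are IAO charges, at B3LYP-D3(BJ)/def2-SVP. By that count N8-C1 has made 53% of its change in bond order at the transition state, while C7-N8 has made 31% of its change in bond order. For the pair, on average the two forming and breaking bonds stand at 42% of their change in bond order. The neighbouring bonds of the frame can be read at the same point, with C5-C1 with a bond order of 1.23 and C7-C5 with a bond order of 1.35. As to where the saddle point lies along the path, the blind forecast that the transition state would be late does not hold: the transition state is central.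

What remains is the height of the climb. Throughout, energies are given in electronic energy at ωB97M-V/def2-TZVP//B3LYP-D3(BJ)/def2-SVP in the gas phase, unless something else is named, and a barrier is counted from the minimum at the reactant end of the path. The two minima are separated by a reaction energy in electronic energy between the minima at the two ends of the path at ωB97M-V/def2-TZVP//B3LYP-D3(BJ)/def2-SVP in the gas phase that comes to 21.1 kcal/mol. For the migration of the amino group itself the computed path has a barrier of 58.2 kcal/mol in electronic energy above the minimum at the reactant end of the path at ωB97M-V/def2-TZVP//B3LYP-D3(BJ)/def2-SVP in the gas phase. Against that figure, the blind forecast of 58.0 kcal/mol for the barrier in electronic energy above the minimum at the reactant end of the path at ωB97M-V/def2-TZVP//B3LYP-D3(BJ)/def2-SVP in the gas phase was 0.2 kcal/mol too low, which counts as a hit.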